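The forecaster thought at once of a cycloaddition in which a four-carbon diene unit adds across the carbon-carbon double bond of an enal. The drawn structures set the frame for that thought. The whole labelled reaction is `C1CC1[C:1]([CH:4]=[CH2:6])=[CH2:2].O=C/[CH:5]=[CH:8]/Cl>>O=C[C@H:5]1[CH2:2][C:1](C2CC2)=[CH:4][CH2:6][C@@H:8]1Cl`. To fix the names, partner A is `[CH2:6]=[CH:4][C:1](=[CH2:2])C1CC1`, which bears C1, C2, C4 and C6, and partner B is `O=C/[CH:5]=[CH:8]/Cl`, which bears C5 and C8. In partner A a cyclopropyl ring stands on C1, and the two methylene ends of the diene unit are C2 and C6. In partner B the aldehyde group stands on C5 and the chlorine on C8. Two new bonds are drawn in the product: C6-C8 forms and C2-C5 forms, so a cyclohexene ring closes. Within that ring C4-C1 rises to a double bond, while C6-C4 drops to a single bond, C1-C2 drops to a single bond and C8-C5 drops to a single bond.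

The forecaster reasoned that the cyclopropyl group would act as a mild donor on the diene. It reasoned that the aldehyde would pull electron density from the double bond of the enal, with the chlorine expected to add an inductive pull. In the forecaster's view the donor should make C2 the more nucleophilic end of the diene, and the aldehyde should make C8 the more electrophilic end of the enal. The forecaster judged that joining C2 to C5 would be the less natural pairing of the ends. The barrier was therefore expected to lie somewhat above that of an unsubstituted diene with a plain enal.

On the geometry, the forecaster argued that the bond to C8 should be the more advanced of the two, because C8 was thought to carry the larger unoccupied coefficient. The bond from C2 to C5 was expected to lag. The forecaster pictured both forming distances as lying clearly above bonded values, with a diene that would be hardly distorted. It concluded that the transition state should come early on the path.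

The calculation locates a saddle point in which the reacting atoms form a ring of six atoms, in the endo arrangement, with the aldehyde carbonyl group s-cis to the reacting double bond beside it. The frontier orbitals of the separate molecules are a natural place to start: the gap from the HOMO of partner A to the LUMO of partner B at B3LYP-D3(BJ)/def2-SVP, 4.0 eV, is smaller than the gap from the HOMO of partner B to the LUMO of partner A at B3LYP-D3(BJ)/def2-SVP, 6.6 eV.

The geometry of the saddle point comes next, bond by bond. The optimised structure has a C6-C8 distance of 2.08 Å at the transition state. On this distance, the forecast of 2.16 Å for C6-C8 came out 0.08 Å too long, which counts as a hit. For reference, the finished ring shows a C6-C8 distance of 1.54 Å at the product end of the path. The other new bond is found with a C2-C5 distance of 2.47 Å at the transition state. The forecast of 2.32 Å for C2-C5 came out 0.15 Å too short, which counts as a hit. At the far end of the path this contact reaches a C2-C5 distance of 1.55 Å at the product end of the path.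

Distances alone do not say how much bonding has been made, and for that the bond orders are needed. As a matter of convention, charges are IAO charges and bond orders are Wiberg bond orders in the IAO basis, at B3LYP-D3(BJ)/def2-SVP. By this measure C6-C8 stands at 45% of its change in bond order at the transition state, and C2-C5 stands at 25% of its change in bond order. The four bonds of the original double-bond framework can be read in the same way: the diene part shows a bond order of 1.45 for C6-C4, a bond order of 1.51 for C1-C2 and a bond order of 1.32 for C4-C1. The double bond of partner B shows a bond order of 1.40 for C8-C5. As a single index of how evenly the forming bonds move, the analysis yields a synchronicity of 0.71 at the transition state, and along the path the bonds change in one stage. Averaged over the new bonds, the two forming bonds have made 35% of their change in bond order on average at the transition state. Regarding the place of the saddle point on the path, the blind forecast that the transition state would be early holds: the saddle point is early.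

There remain the energies, and their convention is stated once: barriers are counted from the separated molecules; unless something else is named they are given in enthalpy, in the gas phase, at ωB97M-V/def2-TZVP//B3LYP-D3(BJ)/def2-SVP. The cycloaddition comes with a -44.7 kcal/mol reaction energy in enthalpy between the separate, relaxed molecules of the two sides at ωB97M-V/def2-TZVP//B3LYP-D3(BJ)/def2-SVP in the gas phase. The climb to the saddle point comes out as a barrier of 17.4 kcal/mol in enthalpy above the separated molecules at ωB97M-V/def2-TZVP//B3LYP-D3(BJ)/def2-SVP in the gas phase. Against that value, the blind forecast of 19.0 kcal/mol for the barrier in enthalpy above the separated molecules at ωB97M-V/def2-TZVP//B3LYP-D3(BJ)/def2-SVP in the gas phase came out 1.6 kcal/mol too high, which counts as a hit.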